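Take the groups on the reacting atoms in `N#Cc1cccc(/[N:7]=[CH:1]/[CH:2]=[N+:9]=[N-:5])c1>>N#Cc1cccc(-[n:7]2[cH:1][cH:2][n:9][n:5]2)c1`: N7 carries a benzene ring, C1 and C2 carry one hydrogen each, and N5 is the bare end of the chain. As drawn, from left to right, this step is a ring closure of an alpha-diazoimine to a 1,2,3-triazole. The starting material `N#Cc1cccc(/[N:7]=[CH:1]/[CH:2]=[N+:9]=[N-:5])c1` is an open chain on a benzene ring, and that ring has a cyano group meta to N7. From the ring the chain runs through N7, double-bonded to C1, then a single bond from C1 to C2, then a double bond from C2 to N9, and a double bond from N9 to N5. N9 bears the formal plus charge and N5 the formal minus charge. The product `N#Cc1cccc(-[n:7]2[cH:1][cH:2][n:9][n:5]2)c1` is drawn with no formal charges at all: the same cyano-bearing benzene ring, now attached to a triazole. That triazole ring has five members. The new bond is N7-N5, and it closes the ring. Written with alternating single and double bonds, the ring shows that N7-C1 and C2-N9 each drop to a single bond and C1-C2 rises to a double bond. No pair of bonded atoms comes apart in this step. Both levels are run on one set of geometries, from B3LYP-D3(BJ)/def2-SVP; a reaction energy is the difference between the minima at the two ends of the path; all energies are electronic energies in the gas phase. From M06-2X/def2-TZVP to ωB97M-V/def2-TZVP this step's reaction energy goes from -18.8 kcal/mol to -21.1 kcal/mol; that is a shift of -2.3 kcal/mol. For this class (38 counted steps), the shift has its median at -2.5 kcal/mol; -2.6 kcal/mol to -2.3 kcal/mol holds eight of ten; this step, one of those counted, lies at the upper end of that span. For a further step of this class, its reaction energy at M06-2X/def2-TZVP less 2.5 kcal/mol stands for the one at ωB97M-V/def2-TZVP, give or take 0.2 kcal/mol, as far as that span reaches from the median; it is the shift's spread that the margin measures: how near either level comes to the true value is another matter. This step by the rule: -18.8 kcal/mol less 2.5 kcal/mol comes to -21.3 kcal/mol, against -21.1 kcal/mol at ωB97M-V/def2-TZVP; 0.2 kcal/mol apart, inside the margin.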